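In `C[SiH:3](C)[CH2:9][C:4](CC#N)=[O:6]>>C[SiH:3](C)[O:6][C:4](CC#N)=[CH2:9]`, Si3-O6 has to be made and Si3-C9 has to be broken. As drawn, from left to right, this step is a 1,3-shift of a silyl group from carbon to oxygen. The left-hand molecule, `C[SiH:3](C)[CH2:9][C:4](=[O:6])CC#N`, is a ketone: C4 is the carbonyl carbon, double-bonded to O6. C4 has two carbon neighbours besides. One is C9, a methylene carbon that carries the silicon. The other is a second methylene carbon, which ends in the cyano group. Si3 bears two methyl groups and one hydrogen, and its fourth bond in the reactant runs to C9. The right-hand molecule, `[CH2:9]=[C:4](CC#N)[O:6][SiH:3](C)C`, is a silyl enol ether, where O6 has two partners, Si3 and C4. C9-C4 rises to a double bond, with C9 at its terminal end. C4-O6 drops to a single bond. Both levels are run on one set of geometries, from B3LYP-D3(BJ)/def2-SVP; all energies are electronic energies in the gas phase; reaction energies are differences between the reactant and the product, each at its lowest located minimum. This step's reaction energy is -11.4 kcal/mol at M06-2X/def2-TZVP and -8.8 kcal/mol at ωB97M-V/def2-TZVP: the reaction energy shifts by +2.6 kcal/mol. Over 203 counted steps of this class, shifts run from +2.5 kcal/mol to +3.4 kcal/mol in eight cases of ten, with a median of +2.9 kcal/mol; this step, one of those counted, lies inside that span. For a further step in this class, add 2.9 kcal/mol to its reaction energy at M06-2X/def2-TZVP to estimate the one at ωB97M-V/def2-TZVP; the margin is 0.5 kcal/mol, as far as that span reaches from the median; such a margin covers the move from one level to the other and says nothing of the error left at the second. On this step: -11.4 kcal/mol plus 2.9 kcal/mol gives -8.5 kcal/mol; the calculation at ωB97M-V/def2-TZVP has -8.8 kcal/mol; the difference, 0.3 kcal/mol, is inside the margin.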